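I start with what is drawn. The reactant is `C/[N:9]=[C:4](O)/[C:1](C)=[CH:2]/O`. N9 carries a methyl group and is double-bonded to C4. C4 bears a hydroxyl group and is joined to C1. C1 bears a methyl group and is double-bonded to C2. C2 holds one hydrogen and a hydroxyl group. So I have a chain of four atoms, N9, C4, C1, C2, with two double bonds drawn in it.

The product is `C[N:9]1[C:4](O)=[C:1](C)[C@@H:2]1O`. Here the chain ends are joined. C2-N9 forms, and that closes a ring of four atoms. C1-C2 drops to a single bond. C4-C1 rises to a double bond. C4-N9 drops to a single bond. C2 ends up with four single bonds, and its hydroxyl group stays on it.

What would one expect from this alone? The forecaster reasoned that only one new single bond is made and that the double bonds should shift in the same motion. It therefore expected no intermediate and a path in one stage. The forecaster argued that the open conjugated chain should be the comfortable side and the small ring the costly one. It reasoned that the chain ends would have to be twisted and pulled close at the top, so the transition state should look like the ring and come late. The forecaster thought that the hydroxyl groups would stabilise the open chain somewhat and that the methyl group on C1 would only look on. It expected the climb to be a hard one.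

Now I walk the path. I fix my conventions: what follows is electronic energy at B3LYP-D3(BJ)/def2-SVP in the gas phase wherever nothing else is named, with each barrier counted from the minimum at the reactant end of the path. Also, by bond order is meant the Wiberg bond order in the IAO basis.

I watch the gap between the chain ends. The calculation finds that 1% into the stretch of the path in which the bonds change, the electronic energy at B3LYP-D3(BJ)/def2-SVP in the gas phase stands at 21.9 kcal/mol above the minimum at the reactant end of the path; C2-N9 is 2.43 Å long (bond order 0.11).

Where does the top lie? The calculation says that the transition state comes at 54% of the stretch of the path in which the bonds change. On its position: the blind forecast that the transition state would be late does not hold: judged by how far the bond changes have come, the transition state is central.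

How high is the top? The calculation gives a 39.1 kcal/mol barrier in electronic energy above the minimum at the reactant end of the path at B3LYP-D3(BJ)/def2-SVP in the gas phase. On the same geometries it gives a 39.2 kcal/mol barrier in electronic energy above the minimum at the reactant end of the path at ωB97M-V/def2-TZVP//B3LYP-D3(BJ)/def2-SVP in the gas phase. On the height: the blind forecast of 45.0 kcal/mol for the barrier in electronic energy above the minimum at the reactant end of the path at B3LYP-D3(BJ)/def2-SVP in the gas phase came out 5.9 kcal/mol too high.

Next I look at the ring when the stretch is about to end. There, 98% into the stretch of the path in which the bonds change, the electronic energy at B3LYP-D3(BJ)/def2-SVP in the gas phase stands at 27.0 kcal/mol above the minimum at the reactant end of the path; C2-N9 is 1.57 Å long (bond order 0.86).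

One question is left, the shape of the path: the blind forecast that the path would run in one stage holds: along the path the bonds change in one stage.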